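Look at the board with me and start where the forecaster started: it had the structures and the list of bonds that change, and it had no number from any calculation. Here is the reaction as drawn: `C=[C:5]([N:8]=[CH2:2])[C:6]1(N)C[CH:9]1C>>C=[C:5]=[N:8][CH3:2].C[C:9]1=[C:6](N)C1`.

What can you read off? On the left stands a ring of three carbons: C6, C9 and one methylene. C6 carries the amino group and is joined to C5; C9 carries a methyl group and H9. C5 holds a methylene end by a double bond and is joined to N8, and N8 is doubly bonded to C2.

So what must happen? H9 leaves C9 and goes to C2: C2-H9 forms, C9-H9 breaks, and C6-C5 breaks as well. C6-C9 rises to a double bond, N8-C5 rises to a double bond, and C2-N8 drops to a single bond. The reacting atoms form a ring of six atoms at the transition state. One fragment keeps the three-membered ring, now with a double bond; in the other, C2 has become a methyl group.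

The forecaster reasoned that C6-C5 lay outside the ring and that no ring opening would help the step. The forecaster thought the ring with its new double bond would be costlier than the ring it replaced. The forecaster judged the fragment with two adjacent double bonds to be unstable as well. The forecaster concluded that the step would cost energy overall, and it inferred a late transition state from that cost. Such a transition state should have C6-C5 largely broken and C9-H9 stretched past the midpoint of the transfer. The forecaster argued that the new ring should push the barrier above that of a plain hydrocarbon retro-ene reaction. It reasoned that the nitrogen in the six-membered array and the amino group would keep the barrier from being extreme.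

Now open the calculation. For the energies, unless something else is named, an energy here is an electronic energy at ωB97M-V/def2-TZVP on geometries from B3LYP-D3(BJ)/def2-SVP in the gas phase, and a barrier is counted from the minimum at the reactant end of the path. The two ends of the path are the natural place to begin. The calculation reports a reaction energy in electronic energy between the minima at the two ends of the path at ωB97M-V/def2-TZVP//B3LYP-D3(BJ)/def2-SVP in the gas phase that comes to 46.4 kcal/mol.

And how high is the climb? With the saddle point and the minima on both sides kept as optimised at B3LYP-D3(BJ)/def2-SVP, the barrier in electronic energy above the minimum at the reactant end of the path in the gas phase comes to 66.8 kcal/mol at B3LYP-D3(BJ)/def2-SVP, 73.4 kcal/mol at M06-2X/def2-TZVP and 75.5 kcal/mol at ωB97M-V/def2-TZVP. The blind forecast of 54.0 kcal/mol for the barrier in electronic energy above the minimum at the reactant end of the path at ωB97M-V/def2-TZVP//B3LYP-D3(BJ)/def2-SVP in the gas phase lies 21.5 kcal/mol under the calculated value.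

Now to the geometry, bond by bond. Take the bond that gives up the hydrogen. The optimised structures have C9-H9 at 1.09 Å at the reactant end of the path and C9-H9 at 1.52 Å at the transition state. The forecast of 1.40 Å for C9-H9 is 0.12 Å shorter than the calculated value.

And C6-C5? The computed path has C6-C5 at 1.50 Å at the reactant end of the path and C6-C5 at 2.21 Å at the transition state. For this stretch, the forecast of 2.20 Å for C6-C5 is 0.01 Å shorter than the calculated value and counts as a hit.

Now look at the receiving end of the hydrogen's journey. In the calculation, C2-H9 at the transition state, 1.24 Å, is shorter than C9-H9, 1.52 Å. The finished bond stands as C2-H9 at 1.10 Å at the product end of the path.

How far has each bond come? You need a yardstick for that: the bond orders are of Wiberg's kind, in the IAO basis and the charges are IAO charges, at B3LYP-D3(BJ)/def2-SVP. The new bond to hydrogen stands as C2-H9 with a bond order of 0.62 at the transition state. The bond order of C9-H9 at the transition state, 0.31, and that of C6-C5, 0.31, are about the same. The skeleton shows C6-C9 with a bond order of 1.34 at the transition state, N8-C5 with a bond order of 1.70 and C2-N8 with a bond order of 1.21.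

Where does the charge go? C2 carries a charge of -0.09 e on C2 at the reactant end of the path and then a charge of -0.23 e on C2 at the transition state. The migrating atom carries a charge of 0.13 e on H9 at the reactant end of the path and then a charge of 0.14 e on H9 at the transition state.

Now measure the progress. On average the three forming and breaking bonds stand at 67% of their change in bond order, with a synchronicity of 0.99 at the transition state. C2-H9, C9-H9 and C6-C5 are about equally far along at the transition state, and the path runs in one stage.

So what does the saddle point look like as a whole? The blind forecast that the transition state would be late holds: this is a late transition state.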